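`C[NH:6]/[C:4](N)=[N:1]\[CH3:2]`

The bonds to be made and broken, C2-N6, C2-N1 and N6-C4, all stand in this reaction: `C[NH:6]/[C:4](N)=[N:1]\[CH3:2]>>C[NH:6][CH3:2].N[C:4]#[N:1]`. Sorted by what happens to the bonds, this step stands with steps that start from one molecule, from a public data set, recomputed at one level, in which likewise a carbon-nitrogen bond forms, two carbon-nitrogen bonds break and a carbon-nitrogen double bond becomes a triple bond. The class takes in which changing bonds share an atom and leaves out all else in a structure; in size the members go up to 9 non-hydrogen atoms.

The starting molecule, `C[NH:6]/[C:4](N)=[N:1]\[CH3:2]`, is a guanidine: its central carbon C4 bears three nitrogens. N1 is joined to C4 by a double bond, and N6 and an amino group are joined to C4 by single bonds. N1 carries the methyl carbon C2 as its other substituent. N6 carries a hydrogen and a methyl group of its own, which has no label in the drawing. The molecule has no formal charge, and neither product has one.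

C2-N1 breaks and C2-N6 forms, so the methyl carbon C2 ends up on the other nitrogen. N6-C4 breaks, and that cuts the single molecule into two. C4-N1 rises to a triple bond. At the saddle point the reacting atoms C2, N1, C4 and N6 form a ring of four atoms.

One product is dimethylamine, `C[NH:6][CH3:2]`, with N6 now bearing two methyl groups and a hydrogen. The other is cyanamide, `[N:1]#[C:4]N`, in which C4 bears the amino group and a triple bond to N1, and N1 bears no other substituent.

In this class one molecule passes through the saddle point; level, geometries and harmonic frequencies: B3LYP-D3(BJ)/def2-SVP; an ideal gas, 298.15 K, 1 atm; barriers count from the minimum at the reactant end of the path. A free energy of activation holds more than the electronic barrier: the changes in zero-point energy and thermal enthalpy, and the entropy change times minus the temperature. In free energy the barrier of this step reads 89.1 kcal/mol, in electronic energy 91.8 kcal/mol: they differ by the correction, -2.7 kcal/mol. 36 of this class's steps give a median correction of -1.9 kcal/mol; their middle four fifths span -2.9 kcal/mol to -1.0 kcal/mol; the step told here lies inside that range. To estimate a further step of this class, take 1.9 kcal/mol off its electronic barrier and expect to be within 1.0 kcal/mol, as for at least four in five counted steps. Applied here the rule yields 89.9 kcal/mol, the calculation 89.1 kcal/mol; that leaves 0.8 kcal/mol, which is inside the margin.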